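`C[CH2:3]C[C:6](N)=[O:2]`

The ring of reacting atoms at the saddle point has four members: C3, C6, O2 and H3. The step as drawn is `C[CH2:3]C[C:6](N)=[O:2]>>C[C@H:3]1C[C@@:6]1(N)[OH:2]`. A class here gathers steps in which the same bonds change; in this step a carbon-carbon bond forms, a hydrogen-oxygen bond forms, a carbon-hydrogen bond breaks and a carbon-oxygen double bond becomes a single bond; its fellow members are steps that start from one molecule, from two public data sets, recomputed here. Of a structure only the changing bonds, and which of them have an atom in common, decide on membership; 10 non-hydrogen atoms is the largest member's size.

The reactant is butanamide, a straight chain of four carbons that ends in a primary amide. C6 is the amide carbon: it bears the amino group, the doubly bonded O2 and a methylene group. That methylene links C6 to C3, the next carbon along the chain. C3 is itself a methylene carbon, with H3, a second hydrogen and the terminal methyl group on it. O2 bears nothing beyond its bond to C6. C3 and C6 share no bond in the reactant; the methylene stands between them.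

Four bonds change among these atoms. C3-C6 forms, C3-H3 breaks, O2-H3 forms, and C6-O2 drops to a single bond. The product is a cyclopropane: the new C3-C6 bond closes a ring of three carbons, C3, the methylene carbon and C6. C3 now carries the methyl group and one hydrogen, and C6 carries the amino group and the new hydroxyl group, O2-H3.

In this class one molecule passes through the saddle point; level, geometries and harmonic frequencies: B3LYP-D3(BJ)/def2-SVP, gas phase; both barriers count from the minimum at the reactant end of the path. The zero-point energy is the vibrational energy left at absolute zero; the saddle point's share less the starting point's is added to the electronic barrier. This step's barrier: 83.4 kcal/mol in electronic energy, 80.7 kcal/mol with zero-point energy; the correction is -2.7 kcal/mol. The class is counted over 96 steps: their median correction is -3.5 kcal/mol, and four in five of them fall between -4.5 kcal/mol and -2.6 kcal/mol; the step told here lies inside that range. A margin of 1.0 kcal/mol around the electronic barrier less 3.5 kcal/mol took in at least four in five of these steps: keep it for a further step. Applied here the rule yields 79.9 kcal/mol, the calculation 80.7 kcal/mol; that leaves 0.8 kcal/mol, which is inside the margin.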